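The bonds to account for in `C[C:6]1=[C:8](c2ncco2)[CH2:3][C:9](=[O:2])[CH2:5]1>>C[C:6]([C:8](c1ncco1)=[CH2:3])=[CH2:5].[C-:9]#[O+:2]` are C3-C9 and C5-C9, and both break. The step drawn here, read from left to right, is a cheletropic loss of carbon monoxide from a cyclic ketone to a diene. The reactant `C[C:6]1=[C:8](c2ncco2)[CH2:3][C:9](=[O:2])[CH2:5]1` is a five-membered carbocycle whose ring runs C6, C8, C3, C9, C5 and back to C6. C9 is the ketone carbon and carries O2 by a double bond; its two ring neighbours, C3 and C5, are methylene carbons. The ring double bond joins C6 to C8. C6 bears a methyl group, and C8 bears an oxazole ring, attached through the carbon that stands between the nitrogen and the oxygen of that ring. The organic product `[CH2:5]=[C:6](C)[C:8](=[CH2:3])c1ncco1` is an open-chain diene, with C3 and C5 as its two methylene ends and C8 and C6 as its inner carbons. On this side C3-C8 rises to a double bond, C6-C5 rises to a double bond, and C8-C6 drops to a single bond. The second product `[C-:9]#[O+:2]` is carbon monoxide, made up of C9 and O2 alone. Here C9-O2 rises to a triple bond, drawn with a formal negative charge on C9 and a formal positive charge on O2. Each reaction energy is taken between the separate, relaxed molecules of the two sides; all energies are electronic energies in the gas phase; one set of geometries, optimised at B3LYP-D3(BJ)/def2-SVP, serves both levels. This step's reaction energy is 35.8 kcal/mol at B3LYP-D3(BJ)/def2-SVP and 29.1 kcal/mol at B3LYP-D3(BJ)/def2-TZVP; the shift is -6.7 kcal/mol. Among the 454 steps counted for this class, the shift has its median at -6.3 kcal/mol; -6.9 kcal/mol to -5.6 kcal/mol holds eight of ten; this step, one of those counted, lies inside that span. With a further step of this class in hand, its reaction energy at B3LYP-D3(BJ)/def2-SVP less 6.3 kcal/mol stands for the one at B3LYP-D3(BJ)/def2-TZVP, usually to within 0.7 kcal/mol (how far that span reaches from its median); such a margin covers the move from one level to the other and says nothing of the error left at the second. This step by the rule: 35.8 kcal/mol less 6.3 kcal/mol comes to 29.5 kcal/mol; at B3LYP-D3(BJ)/def2-TZVP the calculation gives 29.1 kcal/mol; the two values lie 0.4 kcal/mol apart, inside the margin.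

How often such an estimate holds was counted on some computed cases of the class; for further cases it may hold less often.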